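What stands at the reacting atoms in `C[S@@:9](=O)[O:1][CH2:8][C:7](c1ccccc1Cl)=[CH2:3]>>C[S@:9](=O)([CH2:3][C:7](c1ccccc1Cl)=[CH2:8])=[O:1]`?

As drawn, from left to right, this step is a [2,3] rearrangement of an allyl sulfinate to an allyl sulfone.

In the reactant, S9 carries a methyl group, an oxo oxygen and O1, and the reactant is drawn with a defined configuration at this sulfur. O1 links S9 to the methylene carbon C8. C8 is bonded to C7, which bears an ortho-chlorophenyl group and is joined by a double bond to the terminal methylene carbon C3.

What does the product have at the same atoms? There, S9 carries the methyl group, two oxo oxygens and C3. With two oxo oxygens on it, S9 is no stereocentre. C8 is the terminal methylene carbon on C7.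

Which bonds change? C3-S9 forms and C8-O1 breaks. O1-S9 rises to a double bond, C7-C8 rises to a double bond, and C3-C7 drops to a single bond.

What shape do these atoms take between the two structures? At the saddle point the reacting atoms form a ring of five atoms.

No structure was relaxed in a solvent model: each such model acts on the gas-phase geometries as they are; as its zero a barrier has the reactant at its lowest located minimum; the barriers told here are electronic energies, all at B3LYP-D3(BJ)/def2-SVP. In a conductor-like polarizable continuum model of acetonitrile this step's barrier is 33.4 kcal/mol; in the SMD (solvation model based on density) continuum model of acetonitrile it is 33.8 kcal/mol; the shift with the change of model is +0.4 kcal/mol. Taking the 96 counted steps of the class together, the median of the shifts is +0.5 kcal/mol, and +0.3 kcal/mol to +0.9 kcal/mol is the span of eight in ten; this step, itself counted, lies within that span. Turning to a further step of this class, add 0.5 kcal/mol to the value in the conductor-like model of acetonitrile, and the result estimates that step's barrier in the SMD model of acetonitrile, in most cases within 0.4 kcal/mol (so far does the span reach from its median); the margin tells how well the one model's barrier can stand in for the other's, nothing on either model's accuracy; more than half of the median shift is margin here (0.4 kcal/mol of 0.5 kcal/mol): the direction carries to a further step, the size much less so. With this step's own numbers the rule reads 33.4 kcal/mol plus 0.5 kcal/mol, or 33.9 kcal/mol; the calculation in the SMD model of acetonitrile gives 33.8 kcal/mol; the gap, 0.1 kcal/mol, lies inside the margin; the barrier in the conductor-like model of acetonitrile, left as it is, lies 0.4 kcal/mol from the value computed in the SMD model of acetonitrile.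

How often such an estimate holds was counted on some computed cases of the class; for further cases it may hold less often.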